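`C/[N:8]=[C:7](\C)[O:2][c:1]1ccc(C2CC2)cc1`

Start with the left-hand side as drawn: C1 is a carbon of a benzene ring with a cyclopropyl group at the position opposite, and O2 links C1 to C7. C7 also bears a methyl group and is drawn double-bonded to N8, which carries a methyl group of its own. The whole change as drawn is `C/[N:8]=[C:7](\C)[O:2][c:1]1ccc(C2CC2)cc1>>C[N:8]([C:7](C)=[O:2])[c:1]1ccc(C2CC2)cc1`. The step drawn here, read from left to right, is a Chapman rearrangement. C1-N8 forms and C1-O2 breaks, so the ring moves from O2 to N8. C7 stays bonded to both O2 and N8; O2-C7 rises to a double bond and C7-N8 drops to a single bond.

The forecaster reasoned that N8 would use its lone pair to attack C1 while C1-O2 was being severed. It reasoned that the ring would stand roughly perpendicular to the reacting atoms so that its pi system could take up electron density. The forecaster judged that the bent skeleton would give poor overlap between N8 and C1. The forecaster argued that the cyclopropyl group at the opposite ring position would offer no help with negative charge gathering at C1. It thought the nitrogen would be only a modest nucleophile. All of this should add to the barrier, and a strong pull toward the product should work against it. The forecaster reasoned that C1 could let go of O2 only once N8 had begun to bond. C1-N8 should therefore change ahead of C1-O2. The forecaster expected a single stage with no intermediate and a transition state roughly midway.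

Now the path itself, from the reactant end. What follows is electronic energy at B3LYP-D3(BJ)/def2-SVP in the gas phase wherever nothing else is named, with each barrier counted from the minimum at the reactant end of the path. Bond orders are Wiberg bond orders in the IAO basis. The bonds to watch are C1-N8 and C1-O2. 1% into the stretch of the path in which the bonds change, the electronic energy at B3LYP-D3(BJ)/def2-SVP in the gas phase stands at 18.6 kcal/mol above the minimum at the reactant end of the path; C1-N8 is 2.23 Å long (bond order 0.06), C1-O2 is 1.43 Å long (0.92).

Where does the transition state lie? The transition state lies at 44% of the stretch of the path in which the bonds change. The blind forecast that the transition state would be central holds: judged by how far the bond changes have come, the transition state is central. The calculation gives a barrier in electronic energy above the minimum at the reactant end of the path at B3LYP-D3(BJ)/def2-SVP in the gas phase that comes to 41.7 kcal/mol. Beside that stands a barrier in electronic energy above the minimum at the reactant end of the path at ωB97M-V/def2-TZVP//B3LYP-D3(BJ)/def2-SVP in the gas phase that comes to 42.2 kcal/mol. On the height of that saddle, the blind forecast of 38.0 kcal/mol for the barrier in electronic energy above the minimum at the reactant end of the path at B3LYP-D3(BJ)/def2-SVP in the gas phase came out 3.7 kcal/mol too low. As for the shape of the path, the blind forecast that the path would run in one stage holds: the path has a single stage.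

Do C1-N8 and C1-O2 change together or one after the other? C1-N8 reaches half of its change at 45% of the stretch of the path in which the bonds change, and C1-O2 reaches half of its change at 48% of that stretch. The blind forecast that C1-N8 would change before C1-O2 along the path stays open: the calculation does not settle it.

Now C1-O2 and C1-N8 once more. 73% into the stretch of the path in which the bonds change, the electronic energy at B3LYP-D3(BJ)/def2-SVP in the gas phase stands at 21.9 kcal/mol above the minimum at the reactant end of the path; C1-N8 is 1.60 Å long (bond order 0.86), C1-O2 is 2.02 Å long (0.15). The point at 73% of that stretch is not the path's end: its energy stands 40.9 kcal/mol above the minimum at the product end of the path. The step as a whole has a reaction energy in electronic energy between the minima at the two ends of the path at B3LYP-D3(BJ)/def2-SVP in the gas phase that comes to -19.0 kcal/mol.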